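In the azide `COC[N:8]=[N+:2]=[N-:6]` the inner nitrogen N8 carries a methoxymethyl group, the central nitrogen N2 bears the formal positive charge, and the terminal nitrogen N6 the formal negative one. In the alkyne `C[C:1]#[C:4]Br` the two triple-bonded carbons are differently substituted: C1 holds a methyl group and C4 holds the bromine atom. The labelled reaction is `COC[N:8]=[N+:2]=[N-:6].C[C:1]#[C:4]Br>>COC[n:8]1[n:2][n:6][c:4](Br)[c:1]1C`. In this orientation the substituted nitrogen meets the methyl-bearing carbon and the terminal nitrogen meets the brominated carbon, so that N8-C1 forms and N6-C4 forms. The product `COC[n:8]1[n:2][n:6][c:4](Br)[c:1]1C` is a triazole in which the methoxymethyl group and the methyl group stand on neighbouring ring atoms, with the bromine atom on the carbon next to N6. At the saddle point the reacting atoms N8, N2, N6, C4 and C1 make up a ring of five atoms.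

What the drawn structures leave open is the height of the barrier, the size of the reaction energy, and how far either number depends on the level at which it is evaluated. The saddle point and the minima on both sides were optimised once; every further level is a single point on those structures. The convention is as follows: the level is B3LYP-D3(BJ)/def2-SVP in the gas phase and the energies are given in electronic energy, unless something else is named; a barrier is counted from the separated molecules. For the geometry's own level the result is a barrier of 15.8 kcal/mol in electronic energy above the separated molecules at B3LYP-D3(BJ)/def2-SVP in the gas phase, and with it comes a reaction energy in electronic energy between the separate, relaxed molecules of the two sides at B3LYP-D3(BJ)/def2-SVP in the gas phase that comes to -77.6 kcal/mol.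

What does the closest relative by name give for the same step? The single points yield a barrier of 23.2 kcal/mol in electronic energy above the separated molecules at B3LYP/def2-SVP//B3LYP-D3(BJ)/def2-SVP in the gas phase. Against the geometry's own level, in electronic energy in the gas phase, the change from B3LYP-D3(BJ)/def2-SVP to B3LYP/def2-SVP//B3LYP-D3(BJ)/def2-SVP raises the barrier, counted from the separated molecules, by 7.4 kcal/mol. The accompanying quantity is a reaction energy in electronic energy between the separate, relaxed molecules of the two sides at B3LYP/def2-SVP//B3LYP-D3(BJ)/def2-SVP in the gas phase that comes to -70.4 kcal/mol.

Next in the sequence is a level with another basis set, which returns a barrier of 19.4 kcal/mol in electronic energy above the separated molecules at M06-2X/6-31G(d)//B3LYP-D3(BJ)/def2-SVP in the gas phase. Here, in electronic energy in the gas phase, the change from B3LYP-D3(BJ)/def2-SVP to M06-2X/6-31G(d)//B3LYP-D3(BJ)/def2-SVP raises the barrier, counted from the separated molecules, by 3.6 kcal/mol. Beside the barrier stands a reaction energy in electronic energy between the separate, relaxed molecules of the two sides at M06-2X/6-31G(d)//B3LYP-D3(BJ)/def2-SVP in the gas phase that comes to -83.0 kcal/mol.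

Two levels of a further family, sharing one basis set, remain. One of them has a barrier of 24.2 kcal/mol in electronic energy above the separated molecules at ωB97X-D/def2-TZVP//B3LYP-D3(BJ)/def2-SVP in the gas phase. For it, in electronic energy in the gas phase, the change from B3LYP-D3(BJ)/def2-SVP to ωB97X-D/def2-TZVP//B3LYP-D3(BJ)/def2-SVP raises the barrier, counted from the separated molecules, by 8.4 kcal/mol. Its companion value is a reaction energy in electronic energy between the separate, relaxed molecules of the two sides at ωB97X-D/def2-TZVP//B3LYP-D3(BJ)/def2-SVP in the gas phase that comes to -76.3 kcal/mol. The other has a barrier of 21.5 kcal/mol in electronic energy above the separated molecules at ωB97M-V/def2-TZVP//B3LYP-D3(BJ)/def2-SVP in the gas phase. In this case, in electronic energy in the gas phase, the change from B3LYP-D3(BJ)/def2-SVP to ωB97M-V/def2-TZVP//B3LYP-D3(BJ)/def2-SVP raises the barrier, counted from the separated molecules, by 5.7 kcal/mol. The calculation also finds a reaction energy in electronic energy between the separate, relaxed molecules of the two sides at ωB97M-V/def2-TZVP//B3LYP-D3(BJ)/def2-SVP in the gas phase that comes to -78.2 kcal/mol.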